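Begin with what the forecaster had in front of it: the two structures, the bonds that change, the level of theory, the medium, and what was asked. It had not one number from the calculation. You get the same view now, in the reaction as drawn: `C[C:4](=[O:6])[CH2:7][CH:2]=O>>C[C:4]([O:6][CH:2]=O)=[CH2:7]`.

What do you see on the left? C7 is a methylene carbon set between C4, the ketone carbon that bears the methyl group and O6, and C2, the aldehyde carbon. And on the right? C2 is now bonded to O6 and keeps its own oxygen and its hydrogen, while C7 has become a methylene end doubly bonded to C4. Read the changes off the drawing: O6-C2 forms, C7-C2 breaks, C4-C7 rises to a double bond, and C4-O6 drops to a single bond. The methyl group stays where it is. C7 carries two hydrogens on both sides, and no hydrogen moves. What travels is C2, from carbon to oxygen. At the transition state the reacting atoms O6, C4, C7 and C2 form a ring of four atoms.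

How high should such a step be? The forecaster pictured C2 held partly by C7 and partly by O6 across a tight ring. It reasoned that the geometry would force the incoming oxygen to approach far from the ideal trajectory. The forecaster thought the carbonyl on C2 could offer some help by accepting electron density from that oxygen. It argued that a shift of this kind with no catalyst and no hydrogen shuttle should still be a costly one. The forecaster judged that the barrier should lie above those of hydrogen shifts.

What about the look of the transition state? The forecaster reasoned that the step would trade a carbon-carbon bond and a carbon-oxygen double bond for a carbon-oxygen single bond and a carbon-carbon double bond. It expected that trade to leave the overall energy change close to neutral. The forecaster concluded that the transition state should therefore be central. It expected both partial bonds to be stretched to similar degrees. It reasoned that O6-C2 should be a little shorter than C7-C2 since oxygen is smaller.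

Now to the calculation, and one convention for everything that comes. Energies are given in electronic energy at ωB97M-V/def2-TZVP//B3LYP-D3(BJ)/def2-SVP in the gas phase, unless something else is named, and a barrier is counted from the minimum at the reactant end of the path. How high is the climb? The computed path has a barrier of 54.3 kcal/mol in electronic energy above the minimum at the reactant end of the path at ωB97M-V/def2-TZVP//B3LYP-D3(BJ)/def2-SVP in the gas phase. The blind forecast of 45.0 kcal/mol for the barrier in electronic energy above the minimum at the reactant end of the path at ωB97M-V/def2-TZVP//B3LYP-D3(BJ)/def2-SVP in the gas phase came out 9.3 kcal/mol too low. The whole step, on to `C=C(C)OC=O`, comes with a reaction energy of 3.0 kcal/mol in electronic energy between the minima at the two ends of the path at ωB97M-V/def2-TZVP//B3LYP-D3(BJ)/def2-SVP in the gas phase.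

What kind of path is it? The path runs in one stage, and its saddle point has a single imaginary frequency of 707i cm-1. Look at what moves in that mode: O6-C2 makes up 50% of the stretching of the two forming and breaking bonds in the imaginary mode, and C7-C2 makes up 50% of the stretching of the two forming and breaking bonds in the imaginary mode.

Now the lengths, one bond at a time. Take the bond that breaks. For this bond the optimised structures show C7-C2 at 1.52 Å at the reactant end of the path and C7-C2 at 2.07 Å at the transition state. The forecast of 2.05 Å for C7-C2 came out 0.02 Å too short, which counts as a hit. Then take the bond that forms. Here the calculation has O6-C2 at 1.35 Å at the product end of the path and O6-C2 at 1.76 Å at the transition state. The forecast of 1.95 Å for O6-C2 came out 0.19 Å too long.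

How far have the bonds come, and where does the charge go? By bond order is meant the Wiberg bond order in the IAO basis, by charge the IAO charge, at B3LYP-D3(BJ)/def2-SVP. Start with the charges, atom by atom. The carbon that travels appears as C2 with a charge of 0.27 e at the reactant end of the path and C2 with a charge of 0.34 e at the transition state. The methylene carbon it departs shows C7 with a charge of -0.35 e at the reactant end of the path and C7 with a charge of -0.45 e at the transition state. The oxygen it reaches shows O6 with a charge of -0.40 e at the reactant end of the path and O6 with a charge of -0.41 e at the transition state.

Now the bond orders. The two bonds that form and break carry a bond order of 0.49 for O6-C2 and a bond order of 0.41 for C7-C2. The other two changing bonds come with a bond order of 1.32 for C4-C7 and a bond order of 1.38 for C4-O6. What does that amount to as progress? O6-C2 has covered 44% of the way to its product bond order, and C7-C2 has covered 59% of the way to its product bond order. On average the two forming and breaking bonds stand at 52% of their change in bond order. The blind forecast that the transition state would be central holds: the transition state is central.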